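`C[C@@H:2]([CH3:1])[Se@@:7](c1ccc(F)cc1)=[O:4]`

Let me read the drawing. C2 is the central carbon of an isopropyl group. It bears Se7, one hydrogen, a plain methyl and C1. C1 is the other methyl, and H1 is one of its hydrogens. Se7 carries O4 on a double bond and a fluorinated aryl ring. Here is the step: `C[C@@H:2]([CH3:1])[Se@@:7](c1ccc(F)cc1)=[O:4]>>C[CH:2]=[CH2:1].Fc1ccc([Se:7][OH:4])cc1`. The step drawn here, read from left to right, is a selenoxide syn elimination.

I commit to the bonds now. C1-H1 breaks. C2-Se7 breaks. H1-O4 forms as a new bond. C1-C2 rises to a double bond. Se7 keeps O4 and the ring, and Se7-O4 drops to a single bond.

What would the structures lead one to expect? The forecaster reasoned that all three bond changes would run together in one cyclic move. It thought the selenium-oxygen bond would be polar and weak, and that O4 would be eager for a proton. It argued that the long C2-Se7 bond would cost little to stretch. It reasoned that the fluorine would nudge the barrier a little lower. The forecaster expected an easy step. It reasoned that weak carbon-selenium and selenium-oxygen bonds would give way to a strong oxygen-hydrogen bond and a carbon-carbon pi bond. It expected energy to be released overall.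

Now I need a number, and a convention for it. Unless something else is named, an energy here is an electronic energy at ωB97M-V/def2-TZVP on geometries from B3LYP-D3(BJ)/def2-SVP in the gas phase, and a barrier is counted from the reactant at its lowest located minimum. The calculation gives a 25.8 kcal/mol barrier in electronic energy above the reactant at its lowest located minimum at ωB97M-V/def2-TZVP//B3LYP-D3(BJ)/def2-SVP in the gas phase. The blind forecast of 18.0 kcal/mol for the barrier in electronic energy above the reactant at its lowest located minimum at ωB97M-V/def2-TZVP//B3LYP-D3(BJ)/def2-SVP in the gas phase lies 7.8 kcal/mol under the calculated value.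

Where else can the count start? The minimum at the reactant end of the path is a starting point of its own. That count comes to a 26.1 kcal/mol barrier in electronic energy above the minimum at the reactant end of the path at ωB97M-V/def2-TZVP//B3LYP-D3(BJ)/def2-SVP in the gas phase.

Next I keep the structures and change the method. On the geometries optimised at B3LYP-D3(BJ)/def2-SVP, the saddle point's and those of the minima on both sides, the barrier in electronic energy above the reactant at its lowest located minimum in the gas phase comes to 17.9 kcal/mol at B3LYP-D3(BJ)/def2-SVP, 20.8 kcal/mol at B3LYP-D3(BJ)/6-31G(d), 26.6 kcal/mol at ωB97X-D/def2-TZVP and 25.8 kcal/mol at ωB97M-V/def2-TZVP. I take the shifts one at a time. In electronic energy in the gas phase, the change from B3LYP-D3(BJ)/def2-SVP to B3LYP-D3(BJ)/6-31G(d)//B3LYP-D3(BJ)/def2-SVP raises the barrier, counted from the reactant at its lowest located minimum, by 2.9 kcal/mol. In electronic energy in the gas phase, the change from B3LYP-D3(BJ)/def2-SVP to ωB97X-D/def2-TZVP//B3LYP-D3(BJ)/def2-SVP raises the barrier, counted from the reactant at its lowest located minimum, by 8.7 kcal/mol.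

Where does the step lead? The step has a reaction energy of -1.4 kcal/mol in electronic energy between the minima at the two ends of the path at ωB97M-V/def2-TZVP//B3LYP-D3(BJ)/def2-SVP in the gas phase. The same path shows a reaction energy of -3.8 kcal/mol in electronic energy between the minima at the two ends of the path at B3LYP-D3(BJ)/def2-SVP in the gas phase. I also note a reaction energy of 4.8 kcal/mol in electronic energy between the separate, relaxed molecules of the two sides at ωB97M-V/def2-TZVP//B3LYP-D3(BJ)/def2-SVP in the gas phase. The blind forecast of -6.0 kcal/mol for the reaction energy in electronic energy between the separate, relaxed molecules of the two sides at ωB97M-V/def2-TZVP//B3LYP-D3(BJ)/def2-SVP in the gas phase lies 10.8 kcal/mol under the calculated value.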